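`C=CC[N+:5](=[CH2:8])[O-:2].N#C/[CH:1]=[CH:4]\C#N`

Five atoms make up the ring in which the bonds change: C8, N5 and O2 of `C=CC[N+](=C)[O-]`, and C1 and C4 of `N#C/C=C\C#N`. The full reaction is `C=CC[N+:5](=[CH2:8])[O-:2].N#C/[CH:1]=[CH:4]\C#N>>C=CC[N:5]1[CH2:8][C@H:1](C#N)[C@H:4](C#N)[O:2]1`. The step drawn here, read from left to right, is a 1,3-dipolar cycloaddition of a nitrone to an alkene. In the nitrone, N5 carries a positive formal charge and is double-bonded to the methylene carbon C8 and single-bonded to O2, which carries a negative formal charge. The third substituent on N5 is an allyl chain; its carbon-carbon double bond stays as drawn on both sides of the reaction. In the alkene, C1 and C4 are joined by a double bond, each bears one cyano group and one hydrogen, and the drawing puts the two cyano groups cis to each other. Two new bonds form: C8-C1 and O2-C4. C8-N5 drops to a single bond, and C1-C4 drops to a single bond. The formal charges on N5 and O2 are gone in the drawn product, and C1 and C4 each appear there as stereocentres. The product holds a five-membered ring, with nitrogen and oxygen as neighbours and three carbons completing it. The path in this calculation is the endo one, with the cyano group as the reference group.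

The atom pairs to watch along the path are C8 with C1 and O2 with C4. Unless the sentence names something else, read every energy as electronic energy at B3LYP-D3(BJ)/def2-SVP in the gas phase and every barrier as measured from the complex of the two partners. Bond orders are Wiberg bond orders in the IAO basis and charges are IAO charges. 1% of the way along the stretch of the path in which the bonds change, the electronic energy at B3LYP-D3(BJ)/def2-SVP in the gas phase lies 2.0 kcal/mol above the complex of the two partners; C8-C1 measures 2.68 Å (bond order 0.08), O2-C4 measures 2.42 Å (0.10). Where does the transition state lie? The transition state lies at 50% of the stretch of the path in which the bonds change. How far have the bond changes come at that point? Judged by how far the bond changes have come at the transition state, 42% on average (under 40% early, over 60% late), the transition state is central; the per cent of the stretch says where it lies on the way, which is another measure. What separates C8 from C1, and O2 from C4, at that point? 50% of the way along the stretch of the path in which the bonds change, the electronic energy at B3LYP-D3(BJ)/def2-SVP in the gas phase lies 10.6 kcal/mol above the complex of the two partners; C8-C1 measures 2.10 Å (bond order 0.44), O2-C4 measures 2.02 Å (0.40). How high is the barrier to reach it? The calculation gives a barrier of 10.6 kcal/mol at B3LYP-D3(BJ)/def2-SVP in the gas phase, in electronic energy, above the complex of the two partners. Beside it stands a barrier of 12.2 kcal/mol at ωB97M-V/def2-TZVP//B3LYP-D3(BJ)/def2-SVP in the gas phase, in electronic energy, above the complex of the two partners. The path has a single stage.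

Beyond the transition state, the same two pairs, C8-C1 and O2-C4, come back into view. 97% of the way along the stretch of the path in which the bonds change, the electronic energy at B3LYP-D3(BJ)/def2-SVP in the gas phase lies 9.9 kcal/mol below the complex of the two partners; C8-C1 measures 1.61 Å (bond order 0.90), O2-C4 measures 1.57 Å (0.85). The point at 97% of that stretch is not the path's end: its energy stands 4.4 kcal/mol above the minimum at the product end of the path. The step has a reaction energy of -14.3 kcal/mol at B3LYP-D3(BJ)/def2-SVP in the gas phase, in electronic energy, between the minima at the two ends of the path. For steps of this kind the more reliable ωB97M-V/def2-TZVP puts the reaction energy about 7 kcal/mol lower than B3LYP-D3(BJ)/def2-SVP does, which would make it about -21 kcal/mol for this step.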